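Notes to self on the cycloaddition of `N#C[C:6]#[N+:4][O-:8]` with `O=C1C=CC(=O)[CH:9]=[C:1]1Cl`, giving `N#C[C:6]1=[N:4][O:8][C@@:1]2(Cl)C(=O)C=CC(=O)[C@@H:9]12`.

Bonds to make: C6-C9 forms and O8-C1 forms. Nothing is cut outright. In the drawing, C6-N4 drops to a double bond and C9-C1 drops to a single bond. N4-O8 is drawn single on both sides, so I leave it alone. The reacting atoms C6, N4, O8, C1 and C9 close a ring of five atoms. In the drawn product the new ring shares two neighbouring carbons with the carbocycle that holds the two carbonyl groups.

What sits where: C6 carries the cyano group and is joined to N4, which bears the formal positive charge; O8 is the terminal oxygen with the formal negative charge. On the other partner, C1 carries the chlorine and C9 carries a hydrogen. Each of them is next to a carbonyl carbon. The two ends of the double bond are therefore not alike, and neither are the two ends of the three-atom unit.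

Questions for the walk along the path. Do the two new bonds change together or one after the other? Where does the transition state lie? How high is the top of the climb?

Conventions, written down once: by bond order is meant the Wiberg bond order in the IAO basis, by charge the IAO charge; barriers are counted from the complex of the two partners; unless something else is named they are given in electronic energy, in the gas phase, at B3LYP-D3(BJ)/def2-SVP.

Start near the top of the climb and look at the two gaps, carbon to carbon and oxygen to carbon, side by side: at 24% of the stretch of the path in which the bonds change the electronic energy at B3LYP-D3(BJ)/def2-SVP in the gas phase is 14.9 kcal/mol above the complex of the two partners, with C6-C9 at 2.17 Å (bond order 0.27), O8-C1 at 2.43 Å (0.15).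

Where is the saddle point itself? In the calculation, the transition state lies at 28% of the stretch of the path in which the bonds change. Going by the bonds, judged by how far the bond changes have come, the transition state is early.

How high is it? The path's own top corresponds to a barrier in electronic energy above the complex of the two partners at B3LYP-D3(BJ)/def2-SVP in the gas phase that comes to 15.0 kcal/mol. A single-point energy on the same geometry yields a barrier in electronic energy above the complex of the two partners at ωB97M-V/def2-TZVP//B3LYP-D3(BJ)/def2-SVP in the gas phase that comes to 17.0 kcal/mol.

Next thing to look at is the product end, with the same two contacts and the energy relative to the starting complex: at 96% of the stretch of the path in which the bonds change the electronic energy at B3LYP-D3(BJ)/def2-SVP in the gas phase is 20.3 kcal/mol below the complex of the two partners, with C6-C9 at 1.53 Å (bond order 0.94), O8-C1 at 1.59 Å (0.81).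

Are there any stops in between? Computed, the path runs in one stage.

That leaves the question of the sequence of the two new bonds, and here along the path O8-C1 lags behind C6-C9.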